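`C[C:7](=[CH2:2])[NH:4][CH:9]=[CH2:8]`

Start with the bonds, because you can read them straight off the drawing. C2-H8 forms. C8-H8 breaks. N4-C9 breaks. That is the whole skeleton of the event, written out as `C[C:7](=[CH2:2])[NH:4][CH:9]=[CH2:8]>>C[C:7]([CH3:2])=[NH:4].[CH:8]#[CH:9]`.

Now look at what is joined to what in `C[C:7](=[CH2:2])[NH:4][CH:9]=[CH2:8]`. N4 carries two alkenyl arms. On one side it is bonded to C7, which bears a methyl group and the double bond to the methylene end C2. On the other side it is bonded to C9, which is doubly bonded to C8, and C8 holds H8. Where does H8 go? It goes from C8 to C2. What does that leave? C2 becomes a methyl carbon, C7-C2 drops to a single bond, and N4-C7 rises to a double bond, which gives the imine `CC(C)=N`. C8-C9 rises to a triple bond, and C9 and C8, cut free from nitrogen and from H8, leave as `C#C`.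

Count the atoms that take part: C2, H8, C8, C9, N4, C7. At the saddle point these reacting atoms form a ring of six.

So much for the drawing. How high is the climb to that saddle point? And how much does the number move when you change the level of theory while keeping the structures? You need a convention before any energy is spoken: barriers are counted from the minimum at the reactant end of the path; unless something else is named they are given in electronic energy, in the gas phase, at B3LYP-D3(BJ)/def2-SVP.

On that footing the calculation gives a barrier of 71.5 kcal/mol in electronic energy above the minimum at the reactant end of the path at B3LYP-D3(BJ)/def2-SVP in the gas phase. For the products it gives a reaction energy of 33.4 kcal/mol in electronic energy between the minima at the two ends of the path at B3LYP-D3(BJ)/def2-SVP in the gas phase.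

Now take the other levels one functional at a time. Begin with the same functional stripped of its correction term, where the calculation gives a barrier of 72.5 kcal/mol in electronic energy above the minimum at the reactant end of the path at B3LYP/def2-SVP//B3LYP-D3(BJ)/def2-SVP in the gas phase. Set against the starting value, going from B3LYP-D3(BJ)/def2-SVP to B3LYP/def2-SVP//B3LYP-D3(BJ)/def2-SVP, in electronic energy in the gas phase, moves the barrier, counted from the minimum at the reactant end of the path, by 0.9 kcal/mol, which counts as about the same.

What about the next functional, with its other basis set? There the calculation gives a barrier of 71.1 kcal/mol in electronic energy above the minimum at the reactant end of the path at M06-2X/def2-TZVP//B3LYP-D3(BJ)/def2-SVP in the gas phase, and going from B3LYP-D3(BJ)/def2-SVP to M06-2X/def2-TZVP//B3LYP-D3(BJ)/def2-SVP, in electronic energy in the gas phase, moves the barrier, counted from the minimum at the reactant end of the path, by 0.4 kcal/mol, which counts as about the same.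

One functional remains, and with it the calculation gives a barrier of 70.4 kcal/mol in electronic energy above the minimum at the reactant end of the path at ωB97M-V/def2-TZVP//B3LYP-D3(BJ)/def2-SVP in the gas phase. Against the level of the geometries, going from B3LYP-D3(BJ)/def2-SVP to ωB97M-V/def2-TZVP//B3LYP-D3(BJ)/def2-SVP, in electronic energy in the gas phase, lowers the barrier, counted from the minimum at the reactant end of the path, by 1.2 kcal/mol.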